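Two groups sit beside the reacting atoms in `Clc1ccc([C:7]#[N+:4][S-:6])cc1.c1csc([C:9]#[CH:1])c1>>Clc1ccc(-[c:7]2[n:4][s:6][c:9](-c3cccs3)[cH:1]2)cc1`: a chlorophenyl ring on C7 and a thiophene ring on C9. C1, the other alkyne carbon, carries a hydrogen. On the other partner, N4 stands between C7 and S6, with a formal positive charge on N4 and a formal negative charge on S6.

Which bonds must form? The labels give two new bonds, C7-C1 and S6-C9. The product as drawn holds a new five-membered ring with three carbons, one nitrogen and one sulfur. As drawn, from left to right, this step is a 1,3-dipolar cycloaddition of a nitrile sulfide to an alkyne.

Where was the saddle point found? The saddle point and the minima on both sides were optimised at B3LYP-D3(BJ)/def2-SVP, and every other level here is a single point on those geometries.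

How high is the barrier, and what does each choice of level do to that number? A convention comes before any energy. Barriers are counted from the separated molecules; unless something else is named they are given in electronic energy, in the gas phase, at B3LYP-D3(BJ)/def2-SVP.

What does the dispersion term do at the level of the geometry? At B3LYP-D3(BJ)/def2-SVP, in electronic energy, the D3(BJ) dispersion term lowers the barrier, counted from the separated molecules, by 7.7 kcal/mol.

What happens on going to M06-2X/6-311+G(d,p), a different functional with a different basis set? In the calculation, in electronic energy in the gas phase, the change from B3LYP-D3(BJ)/def2-SVP to M06-2X/6-311+G(d,p)//B3LYP-D3(BJ)/def2-SVP raises the barrier, counted from the separated molecules, by 5.6 kcal/mol.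

The next two levels are one functional with two basis sets, so the question comes twice. What does the smaller-named pair member, the one with the basis set of the geometry, do? In electronic energy in the gas phase, the change from B3LYP-D3(BJ)/def2-SVP to PBE0-D3(BJ)/def2-SVP//B3LYP-D3(BJ)/def2-SVP moves the barrier, counted from the separated molecules, by 0.3 kcal/mol, which counts as about the same. With the second basis set, in electronic energy in the gas phase, the change from B3LYP-D3(BJ)/def2-SVP to PBE0-D3(BJ)/def2-TZVP//B3LYP-D3(BJ)/def2-SVP raises the barrier, counted from the separated molecules, by 1.7 kcal/mol.

One level remains, and the question stays the same. Computed on those geometries, in electronic energy in the gas phase, the change from B3LYP-D3(BJ)/def2-SVP to ωB97X-D/def2-TZVP//B3LYP-D3(BJ)/def2-SVP raises the barrier, counted from the separated molecules, by 6.7 kcal/mol.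

With the shifts told, what are the barriers themselves, level by level? On the geometries optimised at B3LYP-D3(BJ)/def2-SVP, the saddle point's and those of the minima on both sides, the barrier in electronic energy above the separated molecules in the gas phase comes to 6.9 kcal/mol at B3LYP-D3(BJ)/def2-SVP, 14.6 kcal/mol at B3LYP/def2-SVP, 12.4 kcal/mol at M06-2X/6-311+G(d,p), 6.6 kcal/mol at PBE0-D3(BJ)/def2-SVP, 8.6 kcal/mol at PBE0-D3(BJ)/def2-TZVP and 13.6 kcal/mol at ωB97X-D/def2-TZVP.

Now the reaction energies, in the same order of levels. What does the step from the two molecules to the ring come to? The calculation has a -81.2 kcal/mol reaction energy in electronic energy between the separate, relaxed molecules of the two sides at B3LYP-D3(BJ)/def2-SVP in the gas phase. Beside it stands a -72.6 kcal/mol reaction energy in electronic energy between the separate, relaxed molecules of the two sides at B3LYP/def2-SVP//B3LYP-D3(BJ)/def2-SVP in the gas phase. Then comes a -79.5 kcal/mol reaction energy in electronic energy between the separate, relaxed molecules of the two sides at M06-2X/6-311+G(d,p)//B3LYP-D3(BJ)/def2-SVP in the gas phase. The pair with one functional brings a -91.7 kcal/mol reaction energy in electronic energy between the separate, relaxed molecules of the two sides at PBE0-D3(BJ)/def2-SVP//B3LYP-D3(BJ)/def2-SVP in the gas phase, and next to it a -90.5 kcal/mol reaction energy in electronic energy between the separate, relaxed molecules of the two sides at PBE0-D3(BJ)/def2-TZVP//B3LYP-D3(BJ)/def2-SVP in the gas phase. The set closes with a -84.8 kcal/mol reaction energy in electronic energy between the separate, relaxed molecules of the two sides at ωB97X-D/def2-TZVP//B3LYP-D3(BJ)/def2-SVP in the gas phase.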